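`CC(=O)[C@@H](C)[c:1]1[n:5][s:6][c:9](=O)[o:8]1`

A: Look at the left side. The five-membered ring runs C1, N5, S6, C9, O8 and back to C1. C1 carries a side chain: a carbon bearing one methyl group and one acetyl group. C9 carries a carbonyl oxygen and sits between S6 and O8.

B: And the step as drawn?

A: It is written `CC(=O)[C@@H](C)[c:1]1[n:5][s:6][c:9](=O)[o:8]1>>CC(=O)[C@@H](C)[C:1]#[N+:5][S-:6].O=[C:9]=[O:8]`.

A: As drawn, from left to right, this step is a loss of carbon dioxide from a 1,3,4-oxathiazol-2-one to a nitrile sulfide.

B: Which bonds are involved?

A: C1-O8 breaks and S6-C9 breaks. On the right, C1-N5 is drawn as a triple bond, and C9-O8 is a double bond of carbon dioxide.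

B: What would someone have said from these structures alone, with no calculation at hand?

A: The forecaster reasoned that the ring would draw some stabilization from its delocalized lone pairs. It judged the two breaking bonds to be reasonably strong single bonds. The forecaster expected the stable carbon dioxide fragment to work against that cost. It assumed that the side chain would leave the barrier close to that of a plain alkyl-substituted ring.

B: And the energy of the whole step?

A: The forecaster argued that the stability of carbon dioxide would be offset by the high energy of the nitrile sulfide. It expected the step to be uphill.

B: Then let us have the calculation. What convention do we use?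

A: Energies are given in electronic energy at ωB97M-V/def2-TZVP//B3LYP-D3(BJ)/def2-SVP in the gas phase, unless something else is named, and a barrier is counted from the reactant at its lowest located minimum.

B: How high is the saddle point?

A: The calculation finds a barrier in electronic energy above the reactant at its lowest located minimum at ωB97M-V/def2-TZVP//B3LYP-D3(BJ)/def2-SVP in the gas phase that comes to 39.6 kcal/mol. For the barrier, the blind forecast of 33.0 kcal/mol for the barrier in electronic energy above the reactant at its lowest located minimum at ωB97M-V/def2-TZVP//B3LYP-D3(BJ)/def2-SVP in the gas phase was 6.6 kcal/mol too low.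

B: Where else can the count start?

A: The minimum at the reactant end of the path is a starting point of its own. Counted from there, the path has a barrier in electronic energy above the minimum at the reactant end of the path at ωB97M-V/def2-TZVP//B3LYP-D3(BJ)/def2-SVP in the gas phase that comes to 38.9 kcal/mol.

B: What happens if we keep the geometries and change the level?

A: With the saddle point and the minima on both sides kept as optimised at B3LYP-D3(BJ)/def2-SVP, the barrier in electronic energy above the reactant at its lowest located minimum in the gas phase comes to 32.8 kcal/mol at B3LYP-D3(BJ)/def2-SVP, 36.5 kcal/mol at M06-2X/6-311+G(d,p), 38.6 kcal/mol at M06-2X/def2-TZVP, 38.9 kcal/mol at ωB97X-D/def2-SVP and 39.6 kcal/mol at ωB97M-V/def2-TZVP.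

B: Set each against the level of the geometries.

A: Going from B3LYP-D3(BJ)/def2-SVP to M06-2X/6-311+G(d,p)//B3LYP-D3(BJ)/def2-SVP, in electronic energy in the gas phase, raises the barrier, counted from the reactant at its lowest located minimum, by 3.6 kcal/mol. Next, going from B3LYP-D3(BJ)/def2-SVP to M06-2X/def2-TZVP//B3LYP-D3(BJ)/def2-SVP, in electronic energy in the gas phase, raises the barrier, counted from the reactant at its lowest located minimum, by 5.8 kcal/mol. And going from B3LYP-D3(BJ)/def2-SVP to ωB97X-D/def2-SVP//B3LYP-D3(BJ)/def2-SVP, in electronic energy in the gas phase, raises the barrier, counted from the reactant at its lowest located minimum, by 6.0 kcal/mol.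

B: Where does the step lead?

A: The step has a 22.4 kcal/mol reaction energy in electronic energy between the separate, relaxed molecules of the two sides at ωB97M-V/def2-TZVP//B3LYP-D3(BJ)/def2-SVP in the gas phase. The blind forecast of 8.0 kcal/mol for the reaction energy in electronic energy between the separate, relaxed molecules of the two sides at ωB97M-V/def2-TZVP//B3LYP-D3(BJ)/def2-SVP in the gas phase was 14.4 kcal/mol too low. The path has a 16.8 kcal/mol reaction energy in electronic energy between the minima at the two ends of the path at ωB97M-V/def2-TZVP//B3LYP-D3(BJ)/def2-SVP in the gas phase. Its geometries give an 8.9 kcal/mol reaction energy in electronic energy between the minima at the two ends of the path at B3LYP-D3(BJ)/def2-SVP in the gas phase.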